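The trifluoroacetyl member: `C[Si:4](C)(C)[CH2:2][C:6](C(=O)C(F)(F)F)=[O:1]>>C[Si:4](C)(C)[O:1][C:6](C(=O)C(F)(F)F)=[CH2:2]`. The cyclopropyl member: `C[Si:4](C)(C)[CH2:2][C:6](C1CC1)=[O:1]>>C[Si:4](C)(C)[O:1][C:6](C1CC1)=[CH2:2]`.

The two reactions drawn here belong to one class: read from left to right, each is a 1,3-shift of a silyl group from carbon to oxygen.

The one change between the two structures is the group on C6: a trifluoroacetyl group in the trifluoroacetyl member, a cyclopropyl group in the cyclopropyl member. The trifluoroacetyl group is a carbonyl whose carbon carries a trifluoromethyl group on one side and is bonded straight to C6 on the other. The cyclopropyl group is a three-membered carbon ring. It is joined to C6 through one ring carbon. The rest of the drawing is shared. Each reactant is a ketone with C6 as its carbonyl carbon and O1 as its carbonyl oxygen, and C6 also carries the methylene carbon C2, which holds a trimethylsilyl group through Si4. In both members, the new bond Si4-O1 forms and Si4-C2 breaks. C6-O1 drops to a single bond, and C2-C6 rises to a double bond. C6 keeps all its neighbours, so the varied group sits on the atom between C2 and O1, next to the two atoms that exchange the silicon. Each product is a silyl enol ether: O1 carries the trimethylsilyl group, C2 is a methylene end, and the group on C6 is intact.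

A barrier means, for both members, the height above the reactant at its lowest located minimum; gaps of 1.0 kcal/mol or less are left uncalled; both kinds of energy are computed on one set of geometries, optimised at B3LYP-D3(BJ)/def2-SVP, with the harmonic frequencies from there; the level and the medium stay the same throughout: B3LYP-D3(BJ)/def2-SVP, in the gas phase; a zero-point-corrected energy holds the electronic energy and the zero-point energy of the harmonic vibrations. In electronic energy, the trifluoroacetyl member has a barrier of 37.2 kcal/mol and the cyclopropyl member one of 34.1 kcal/mol: the cyclopropyl member has the lower barrier, by 3.1 kcal/mol. In the zero-point-corrected energy one finds a barrier of 36.0 kcal/mol for the trifluoroacetyl member and of 33.2 kcal/mol for the cyclopropyl member: the cyclopropyl member has the lower barrier, by 2.8 kcal/mol. From electronic energy to the zero-point-corrected energy the trifluoroacetyl member's barrier moves by -1.2 kcal/mol and the cyclopropyl member's by -0.9 kcal/mol; the gap, the cyclopropyl member's barrier less the trifluoroacetyl member's, goes from -3.1 kcal/mol to -2.8 kcal/mol: a move of 0.3 kcal/mol. For the 196 pairs counted in this class, which 185 reactions make up, the same change of the kind of energy moves a barrier by 0.9 kcal/mol in the median and a pair's gap by 0.2 kcal/mol, sizes without sign; eight of ten gaps move by 0.3 kcal/mol or less; 127 of the pairs have a gap that is called in electronic energy: in the zero-point-corrected energy the order is kept in 122 of these, turned round in none and too close to call in 5; the count takes in this pair too. Where a further pair of the class comes in, the gap in electronic energy stands for the gap in the zero-point-corrected energy, give or take 0.3 kcal/mol in eight cases of ten; against a gap's 0.2 kcal/mol, a barrier's own median move is 0.9 kcal/mol: twice as much or more; none of these numbers says how accurate the harmonic treatment is. Here the gap moves by 0.3 kcal/mol, which is within the allowance of 0.3 kcal/mol; the cyclopropyl member has the lower barrier in electronic energy and in the zero-point-corrected energy alike: the order holds.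

How often such an estimate holds was counted on some computed cases of the class; for further cases it may hold less often.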